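Notes for later, starting at the reactant end of the path, with the two molecules as drawn: `C=CC[N+:7](=[CH2:6])[O-:1].COC(=O)O[CH:9]=[CH2:2]>>C=CC[N:7]1[CH2:6][CH2:2][C@H:9](OC(=O)OC)[O:1]1`

The step drawn here, read from left to right, is a 1,3-dipolar cycloaddition of a nitrone to an alkene.

Left side, nitrone. N7 is doubly bonded to the methylene carbon C6 and singly bonded to O1. N7 carries the plus charge, O1 carries the minus charge, and an allyl group hangs on N7. So C6, N7 and O1 make a three-atom unit with C6 and O1 as its two ends.

Left side, alkene. C9 is doubly bonded to the terminal carbon C2, and C9 also carries the oxygen of the methyl carbonate group. C2 and C9 are the two ends of this unit.

Right side. Both formal charges are gone and a ring of five atoms stands there, running N7, C6, C2, C9, O1 and back to N7. Three of those ring atoms come from the nitrone and two from the alkene. The allyl group stays on N7 with its own double bond intact, and the carbonate stays on C9. C9 now carries two oxygens, O1 and the carbonate oxygen, and C2 sits between C6 and C9.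

Reading the bonds off the drawing: two bonds form, C6-C2 and O1-C9. C6-N7 drops to a single bond, and C2-C9 drops to a single bond. N7-O1 is drawn single on both sides, so the drawing alone says nothing about it.

What is open? How high is the saddle point between the two ends? Where does it lie on the stretch of the path in which the bonds change? Do C6-C2 and O1-C9 change together or one after the other? And how much energy separates the two ends of the path?

Conventions for everything below: unless something else is named, an energy here is an electronic energy at B3LYP-D3(BJ)/def2-SVP in the gas phase, and a barrier is counted from the complex of the two partners. Also, the charges are IAO charges and the bond orders are of Wiberg's kind, in the IAO basis.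

Go straight to the top of the climb. The reacting atoms form a ring of five atoms at the transition state, and its shape is endo. The things to look at there are the gap between C6 and C2 and the gap between O1 and C9.

49% into the stretch of the path in which the bonds change, the electronic energy at B3LYP-D3(BJ)/def2-SVP in the gas phase stands at 15.8 kcal/mol above the complex of the two partners; C6-C2 is 2.13 Å long (bond order 0.43), O1-C9 is 2.15 Å long (0.32).

The height of this saddle point comes out as a 15.8 kcal/mol barrier in electronic energy above the complex of the two partners at B3LYP-D3(BJ)/def2-SVP in the gas phase. Right beside it stands a 19.3 kcal/mol barrier in electronic energy above the complex of the two partners at ωB97M-V/def2-TZVP//B3LYP-D3(BJ)/def2-SVP in the gas phase.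

Where does the transition state lie? The transition state lies at 49% of the stretch of the path in which the bonds change. Judged by how far the bond changes have come, the transition state is early.

Do the two new bonds change together or one after the other? C6-C2 is half changed at 53% of the stretch of the path in which the bonds change. O1-C9 is half changed at 62% of that stretch. The path runs in one stage.

Now go on to the far side of the saddle point, to the close of the stretch. The two bonds to look at are still C6-C2 and O1-C9, now between the atoms of the new ring.

99% into the stretch of the path in which the bonds change, the electronic energy at B3LYP-D3(BJ)/def2-SVP in the gas phase stands at 19.9 kcal/mol below the complex of the two partners; C6-C2 is 1.57 Å long (bond order 0.97), O1-C9 is 1.55 Å long (0.89).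

The point at 99% of that stretch is not the path's end: its energy stands 6.2 kcal/mol above the minimum at the product end of the path. The whole step has a reaction energy in electronic energy between the minima at the two ends of the path at B3LYP-D3(BJ)/def2-SVP in the gas phase that comes to -26.1 kcal/mol.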